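I start where the forecaster started: with the structures, the bonds that change and no number at all. It could see atoms and connections. It could see no energy, no length and no charge. The step as drawn is `CC/[CH:6]=[N+:7](/C)[CH2-:5].CO[C:3](C)=[CH2:8]>>CC[C@H:6]1[N:7](C)[CH2:5][CH2:8][C@:3]1(C)OC`. As drawn, from left to right, this step is a 1,3-dipolar cycloaddition of an azomethine ylide to an alkene. Partner A is `[CH2-:5]/[N+:7](C)=[CH:6]\CC`, which bears C5, C6 and N7, and partner B is `[CH2:8]=[C:3](C)OC`, which bears C3 and C8.

I read the drawing. N7 stands between C5 and C6, and it carries a methyl group and a formal positive charge. C5 is a bare methylene end with the formal negative charge. C6 carries an ethyl group. In partner B, C3-C8 is the double bond. C3 bears a methyl group and a methoxy group, and C8 is a bare methylene end. Two bonds form: C6-C3 and C5-C8. C6-N7 and C3-C8 each drop to a single bond. In the product, N7, C5, C8, C3 and C6 make a ring of five atoms.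

The forecaster's reasoning comes next. The forecaster reasoned that both partners were electron-rich. It judged the pairing a poor match, so the barrier should sit higher than for an ylide meeting an electron-poor alkene. It reasoned that the reactive ylide and the strongly exothermic ring closure should keep the barrier within reach. The forecaster expected the cost of bringing two molecules together to add to that barrier. It reasoned that the two bare methylene ends should approach most closely. The methoxy group on C3 should push density onto C8 and make C8 engage the ylide first. The ethyl group on C6 and the substituents on C3 should make C6-C3 form later and stay longer. The forecaster reasoned that a strongly downhill step with long forming bonds should resemble the separated reactants at its transition state. It concluded that the transition state should be early.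

Now the calculation. I settle the geometry before any energy. The path runs in one stage. I take the two new contacts one at a time. For scale, I note C6-C3 measuring 1.55 Å at the product end of the path. Then comes C6-C3 measuring 2.40 Å at the transition state. The forecast of 2.50 Å for C6-C3 came out 0.10 Å too long, which counts as a hit. For the other new bond I note C5-C8 measuring 1.52 Å at the product end of the path. Beside that stands C5-C8 measuring 2.49 Å at the transition state. The forecast of 2.20 Å for C5-C8 came out 0.29 Å too short. I put the two side by side: C5-C8 at the transition state, 2.49 Å, is longer than C6-C3, 2.40 Å. The forecast that the bare methylene ends would approach most closely does not hold.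

Lengths alone are not enough for me, so I turn to bond orders. The bond orders are of Wiberg's kind, in the IAO basis and the charges are IAO charges, at B3LYP-D3(BJ)/def2-SVP. The forming bonds show a bond order of 0.26 for C6-C3 at the transition state and a bond order of 0.27 for C5-C8. Among the bonds already in place I read a bond order of 1.30 for C6-N7, a bond order of 1.60 for C3-C8 and a bond order of 1.33 for C5-N7. On average the two forming bonds stand at 26% of their change in bond order. C6-C3 and C5-C8 are about equally far along at the transition state. The blind forecast that the transition state would be early holds: the transition state is early.

Charge is my next question. Partner A has given up 0.16 e of charge at the transition state, and partner B has taken up 0.16 e of charge at the transition state. The frontier orbitals come after that. The gap from the HOMO of partner A to the LUMO of partner B at B3LYP-D3(BJ)/def2-SVP, 4.9 eV, is smaller than the gap from the HOMO of partner B to the LUMO of partner A at B3LYP-D3(BJ)/def2-SVP, 6.1 eV.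

Now energy enters, and I fix the terms once. Here the level is ωB97M-V/def2-TZVP//B3LYP-D3(BJ)/def2-SVP in the gas phase, energies are told in free energy (low modes after Grimme, 1 atm) and a barrier is measured from the separated molecules, save where something else is named. Next comes the price of distortion. The electronic distortion energy of partner B at B3LYP-D3(BJ)/def2-SVP in the gas phase, 14.4 kcal/mol, is larger than that of partner A, 9.0 kcal/mol. Once the partners meet, I record an electronic interaction energy of -17.9 kcal/mol between the two distorted partners at the transition state at B3LYP-D3(BJ)/def2-SVP in the gas phase. For the step from end to end, I write down a reaction energy that comes to -44.4 kcal/mol in free energy (low modes after Grimme, 1 atm) between the separate, relaxed molecules of the two sides at ωB97M-V/def2-TZVP//B3LYP-D3(BJ)/def2-SVP in the gas phase.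

Last comes the height of the climb. With the saddle point and the minima on both sides kept as optimised at B3LYP-D3(BJ)/def2-SVP, the barrier in free energy (low modes after Grimme, 1 atm) above the separated molecules in the gas phase comes to 20.9 kcal/mol at B3LYP-D3(BJ)/def2-SVP, 19.5 kcal/mol at B3LYP-D3(BJ)/6-31G(d), 19.8 kcal/mol at M06-2X/6-31G(d), 26.9 kcal/mol at ωB97X-D/def2-TZVP and 25.1 kcal/mol at ωB97M-V/def2-TZVP. The blind forecast of 23.0 kcal/mol for the barrier in free energy (low modes after Grimme, 1 atm) above the separated molecules at ωB97M-V/def2-TZVP//B3LYP-D3(BJ)/def2-SVP in the gas phase came out 2.1 kcal/mol too low.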